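The bonds to make and unmake in `O=[C:5]=[CH:2]F.CC(C)=[C:6]=[O:9]>>CC(C)=[C:6]1[C@H:2](F)[C:5](=O)[O:9]1` are these: C2-C6 forms, C5-O9 forms, C2-C5 drops to a single bond and C6-O9 drops to a single bond. The product as drawn carries a four-membered ring. Fluorine stays on C2, and the two methyl groups stay on the carbon that is double-bonded to C6. As drawn, from left to right, this step is a [2+2] cycloaddition of two ketenes to a 4-alkylidene beta-lactone (the diketene type). So we have one saddle point between these two molecules and this product. How high is it? And when one of us quotes its barrier, which number is being quoted? Unless something else is named, an energy here is an electronic energy at ωB97M-V/def2-TZVP on geometries from B3LYP-D3(BJ)/def2-SVP in the gas phase, and a barrier is counted from the separated molecules. On that footing, the calculation gives a barrier in electronic energy above the separated molecules at ωB97M-V/def2-TZVP//B3LYP-D3(BJ)/def2-SVP in the gas phase that comes to 14.1 kcal/mol.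

Let us start with the vibrations. Zero-point energy is the vibrational energy that a molecule retains even in its lowest vibrational state. With this term in place, we write down a barrier in electronic energy with zero-point energy above the separated molecules at ωB97M-V/def2-TZVP//B3LYP-D3(BJ)/def2-SVP in the gas phase that comes to 15.2 kcal/mol. Enthalpy comes next on the board. Here the calculation arrives at a barrier in enthalpy above the separated molecules at ωB97M-V/def2-TZVP//B3LYP-D3(BJ)/def2-SVP in the gas phase that comes to 14.5 kcal/mol. Now we turn to free energy, with every vibration treated as harmonic. For this step we note a barrier in free energy (harmonic, 1 atm) above the separated molecules at ωB97M-V/def2-TZVP//B3LYP-D3(BJ)/def2-SVP in the gas phase that comes to 27.2 kcal/mol. What happens when the low modes get their own treatment? We find a barrier in free energy (low modes after Grimme, 1 atm) above the separated molecules at ωB97M-V/def2-TZVP//B3LYP-D3(BJ)/def2-SVP in the gas phase that comes to 27.6 kcal/mol. The standard state remains. Changing it, we arrive at a barrier in free energy (low modes after Grimme, 1 M) above the separated molecules at ωB97M-V/def2-TZVP//B3LYP-D3(BJ)/def2-SVP in the gas phase that comes to 25.7 kcal/mol.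

Now we hold the structures still and change only the method. Keeping the structures of the saddle point and of the minima on both sides as B3LYP-D3(BJ)/def2-SVP gave them, the barrier in electronic energy above the separated molecules in the gas phase is 11.9 kcal/mol at B3LYP-D3(BJ)/def2-SVP, 12.6 kcal/mol at M06-2X/6-31G(d), 15.7 kcal/mol at M06-2X/def2-TZVP, 10.9 kcal/mol at PBE0-D3(BJ)/def2-TZVP and 14.1 kcal/mol at ωB97M-V/def2-TZVP. Each method can then be set against the one that built the geometries. In electronic energy in the gas phase, the change from B3LYP-D3(BJ)/def2-SVP to M06-2X/6-31G(d)//B3LYP-D3(BJ)/def2-SVP moves the barrier, counted from the separated molecules, by 0.7 kcal/mol, which counts as about the same. In electronic energy in the gas phase, the change from B3LYP-D3(BJ)/def2-SVP to M06-2X/def2-TZVP//B3LYP-D3(BJ)/def2-SVP raises the barrier, counted from the separated molecules, by 3.8 kcal/mol. In electronic energy in the gas phase, the change from B3LYP-D3(BJ)/def2-SVP to PBE0-D3(BJ)/def2-TZVP//B3LYP-D3(BJ)/def2-SVP moves the barrier, counted from the separated molecules, by 0.9 kcal/mol, which counts as about the same.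

Last, we surround the molecules with a continuum, one for each of two solvents. Going from the gas phase to a conductor-like polarizable continuum model of toluene at B3LYP-D3(BJ)/def2-SVP, in electronic energy, moves the barrier, counted from the separated molecules, by 0.4 kcal/mol, which counts as about the same. Going from the gas phase to a conductor-like polarizable continuum model of acetonitrile at B3LYP-D3(BJ)/def2-SVP, in electronic energy, moves the barrier, counted from the separated molecules, by 0.7 kcal/mol, which counts as about the same.

Where does the step lead? It ends in `CC(C)=C1OC(=O)[C@H]1F`, and the calculation gives a reaction energy of -39.0 kcal/mol in electronic energy between the minima at the two ends of the path at B3LYP-D3(BJ)/def2-SVP in the gas phase. Beside that entry on the board we write a reaction energy of -41.7 kcal/mol in electronic energy between the minima at the two ends of the path at ωB97M-V/def2-TZVP//B3LYP-D3(BJ)/def2-SVP in the gas phase.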